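The forecaster saw the two drawn reactants, the drawn product, the bonds that change and the method to be used; it saw no computed energy, length or bond order. The structures themselves say this much: partner A is `CC[C:1]#[N+:8][N-:2]C`, which bears C1, N2 and N8, and partner B is `[CH:4]#[CH:3]`, which bears C3 and C4. In partner A the carbon C1 bears an ethyl group and is drawn with a triple bond to N8, which carries a formal positive charge. N8 is joined in turn to N2, which carries a formal negative charge and a methyl group. Partner B has only its two carbon atoms and their hydrogens. In the product `CC[c:1]1[cH:4][cH:3][n:2](C)[n:8]1` a five-membered ring has closed, and for that C1-C4 forms and N2-C3 forms.

The forecaster reasoned that a symmetric alkyne without any polarising group would accept both new bonds in one step. It reasoned that the chief interaction would run from the highest occupied orbital of the three-atom partner into the alkyne. The forecaster thought that such a pairing should give a barrier of middling height, and that bending the linear three-atom unit would add to the cost. On the lengths, the forecaster argued that any unevenness could come only from the three-atom partner, and that the carbon-carbon contact would be the shorter of the two at the saddle point. The forecaster expected a large release of energy on closing the ring. From that release it inferred that the transition state should lie early, with both new bonds still long against their final values.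

Geometry comes before energy. The optimised saddle point has C1-C4 at 2.37 Å at the transition state, and the forecast of 2.20 Å for C1-C4 was 0.17 Å too short. The other contact appears as N2-C3 at 2.43 Å; here the forecast of 2.35 Å for N2-C3 was 0.08 Å too short, which counts as a hit. For scale, the finished ring has C1-C4 at 1.42 Å at the product end of the path and N2-C3 at 1.36 Å.

How far the bonding has come is a matter of bond orders, and the bond orders are of Wiberg's kind, in the IAO basis and the charges are IAO charges, at B3LYP-D3(BJ)/def2-SVP. The calculation finds a bond order of 0.21 for C1-C4 at the transition state and a bond order of 0.19 for N2-C3. Expressed as progress, on average the two forming bonds stand at 15% of their change in bond order. On the position of the saddle point along the path, the blind forecast that the transition state would be early holds: this is an early transition state.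

The energies remain, and a convention is needed for them: the level is ωB97X-D/def2-TZVP//B3LYP-D3(BJ)/def2-SVP in the gas phase and the energies are given in electronic energy, unless something else is named; a barrier is counted from the separated molecules. The geometry method by itself yields a 3.7 kcal/mol barrier in electronic energy above the separated molecules at B3LYP-D3(BJ)/def2-SVP in the gas phase. At the saddle point geometry the cost of deforming the fragments is unequal, because the electronic distortion energy of partner A at B3LYP-D3(BJ)/def2-SVP in the gas phase, 8.6 kcal/mol, is larger than that of partner B, 4.0 kcal/mol. Set against these costs is an electronic interaction energy of -9.0 kcal/mol between the two distorted partners at the transition state at B3LYP-D3(BJ)/def2-SVP in the gas phase. The whole reaction comes out with a -113.9 kcal/mol reaction energy in electronic energy between the separate, relaxed molecules of the two sides at ωB97X-D/def2-TZVP//B3LYP-D3(BJ)/def2-SVP in the gas phase. The refined single-point energy leads to an 8.1 kcal/mol barrier in electronic energy above the separated molecules at ωB97X-D/def2-TZVP//B3LYP-D3(BJ)/def2-SVP in the gas phase. The blind forecast of 12.0 kcal/mol for the barrier in electronic energy above the separated molecules at ωB97X-D/def2-TZVP//B3LYP-D3(BJ)/def2-SVP in the gas phase was 3.9 kcal/mol too high.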